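`CC(=O)[C:6]#[N+:8][O-:7].c1coc([C:4]#[N:5])n1`

A ring of five atoms, C6, N8, O7, C4 and N5, is where the bonds change in this step: `CC(=O)[C:6]#[N+:8][O-:7].c1coc([C:4]#[N:5])n1>>CC(=O)[c:6]1[n:8][o:7][c:4](-c2ncco2)[n:5]1`.

The step drawn here, read from left to right, is a 1,3-dipolar cycloaddition of a nitrile oxide to a cyano group.

What are the molecules on the two sides? The left side holds two. `CC(=O)[C:6]#[N+:8][O-:7]` is a nitrile oxide with an acetyl group; N8 carries a formal plus charge and O7 a formal minus charge. `[N:5]#[C:4]c1ncco1` is an oxazole ring with a cyano group, in which C4 is triple-bonded to N5. The right side holds one molecule, `CC(=O)c1noc(-c2ncco2)n1`, with no formal charges: its new five-membered ring is joined by a single bond to the oxazole ring.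

Which bonds are new on the product side? C6-N5 forms, and O7-C4 forms. Each new bond joins an end of one molecule to an end of the other.

Which bonds are gone? No link between two atoms is lost. C6-N8 and N5-C4 are triple bonds on the left; on the right, with the new ring drawn in alternating bonds, both are double bonds.

What sits at the reacting atoms? The acetyl group stands on C6, bonded through its carbonyl carbon. The oxazole ring stands on C4, bonded through the ring carbon between its oxygen and its nitrogen. N5, N8 and O7 carry no group.

Both reaction energies are taken between the separate, relaxed molecules of the two sides, the reactant side's energy being taken off the product side's; in this class two molecules become one; the level is B3LYP-D3(BJ)/def2-SVP in the gas phase, for geometries and harmonic frequencies too. The electronic reaction energy of this step, -55.3 kcal/mol, becomes -51.5 kcal/mol with zero-point energy: the correction amounts to +3.8 kcal/mol.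

Zero-point energy is what vibrations hold even at absolute zero; where two molecules join, part of their translation and rotation turns into new vibrations, which add to the product side's zero-point energy.

Over all 22,029 computed steps in which two molecules become one, whatever their class, none larger than 28 non-hydrogen atoms, the middle one of the corrections is +4.5 kcal/mol; four in five stay between +3.4 kcal/mol and +5.6 kcal/mol; a step of an unknown class can go by this: add 4.5 kcal/mol to its electronic reaction energy, give or take 1.1 kcal/mol. That margin comes from the classes counted, most of them cycloadditions, and holds less often outside them.

For the 66 steps counted in this class alone the correction has a median of +4.1 kcal/mol and spans +3.7 kcal/mol to +5.3 kcal/mol in four cases of five; this step's own correction lies inside that range. On a further step of the class the estimate of the reaction energy with zero-point energy is its electronic reaction energy plus 4.1 kcal/mol, give or take 1.2 kcal/mol, as far as that range reaches from the median; what the margin covers is the correction's spread, not the error of a reaction energy.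

Worked on this step, the rule by the count of molecules gives -50.8 kcal/mol; computed: -51.5 kcal/mol; 0.7 kcal/mol apart, inside the count's margin of 1.1 kcal/mol. The class's rule, worked likewise: -55.3 kcal/mol plus 4.1 kcal/mol gives -51.2 kcal/mol, 0.3 kcal/mol from the computed -51.5 kcal/mol, inside the class's margin of 1.2 kcal/mol; of the two the class's rule lands nearer.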